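I start with what the forecaster could see. It had the two drawn molecules, the product, the list of bonds that change, and the question. It had no geometry, no energy, no bond order. I stay on that footing for a while.

The names come next: partner A is `C=[C:8]=[N:7]C`, which bears N7 and C8, and partner B is `[CH2:6]=[N:9][CH3:3]`, which bears H3, C3, C6 and N9. I write the whole step once as `[CH3:3][N:9]=[CH2:6].C=[C:8]=[N:7]C>>C=[C:8]([NH:7]C)[CH2:6][N:9]=[CH2:3]`.

Now I read the drawing. C6 is the methylene end of partner B. C8 is the middle carbon of the cumulated unit in partner A. C8-C6 forms. H3 sits on the methyl carbon C3. C3-H3 breaks. N7-H3 forms. I count the atoms that take part: C8, C6, N9, C3, H3, N7. That is a ring of six atoms. Inside partner B the double bond changes sides. C6-N9 drops to a single bond. C3-N9 rises to a double bond. In partner A, N7-C8 drops to a single bond. The product is `C=NCC(=C)NC`.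

What did the forecaster make of this? The forecaster reasoned that everything would happen in one cyclic transfer of a hydrogen across the ring. It thought that the middle carbon of the cumulated unit should be the site that gets attacked, and that the nitrogen end should be the site that takes the hydrogen. On the barrier, the forecaster argued that breaking a bond from a methyl carbon to hydrogen while three bonds shift should be costly. It thought that the cumulated partner should react readily, and that the lone pair on the imine nitrogen should help the shift. The forecaster concluded that the barrier should lie under that of an all-hydrocarbon version of the step. On the geometry, it expected the new carbon-carbon bond to be the one running in front, with the hydrogen partway across. The forecaster judged that the bond making would be about midway, so it guessed a central transition state.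

Now I turn to the calculation. I want the geometry of the saddle point before any energy. The calculation gives lengths of 2.06 Å for C8-C6 and 1.41 Å for N7-H3 and 1.29 Å for C3-H3 at the transition state. For scale I keep the ends of the path in mind: the calculation gives C3-H3 at 1.10 Å at the reactant end of the path, then C8-C6 at 1.52 Å at the product end of the path and N7-H3 at 1.02 Å.

How far along is each bond? I need a convention for that: the charges are IAO charges and the bond orders are of Wiberg's kind, in the IAO basis, at B3LYP-D3(BJ)/def2-SVP. By that measure, C8-C6 has covered 41% of the way to its product bond order at the transition state, and N7-H3 has covered 40% of the way to its product bond order. For the bond that goes, C3-H3 has covered 43% of the way to its product bond order. The calculation's own summary is that at the transition state, C8-C6, N7-H3 and C3-H3 are about equally far along. On the shape of the path, the path has a single stage. I also check the charge flow between the molecules: partner A has taken up 0.07 e of charge at the transition state.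

Now the energy. I fix the convention before I quote anything: unless something else is named, an energy here is an electronic energy at ωB97M-V/def2-TZVP on geometries from B3LYP-D3(BJ)/def2-SVP in the gas phase, and a barrier is counted from the complex of the two partners. The climb to the saddle point comes out as a barrier of 40.4 kcal/mol in electronic energy above the complex of the two partners at ωB97M-V/def2-TZVP//B3LYP-D3(BJ)/def2-SVP in the gas phase. Across the whole step the calculation gives a reaction energy of -25.7 kcal/mol in electronic energy between the minima at the two ends of the path at ωB97M-V/def2-TZVP//B3LYP-D3(BJ)/def2-SVP in the gas phase.

What does the climb consist of? I split it into bending each molecule and letting the bent molecules interact: the 18.2 kcal/mol of electronic energy to distort partner A, the 27.8 kcal/mol of electronic energy to distort partner B and the electronic interaction energy of -16.5 kcal/mol between them add up to the barrier of 29.5 kcal/mol in electronic energy above the separated molecules at B3LYP-D3(BJ)/def2-SVP in the gas phase. Between the two molecules, the electronic distortion energy of partner B at B3LYP-D3(BJ)/def2-SVP in the gas phase, 27.8 kcal/mol, is larger than that of partner A, 18.2 kcal/mol.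

I go through the guesses one by one. On the carbon-carbon contact: the blind forecast of 2.15 Å for C8-C6 at the transition state came out 0.09 Å too long, which counts as a hit. On the hydrogen's new contact: the forecast of 1.40 Å for N7-H3 came out 0.01 Å too short, which counts as a hit. On the place of the saddle point along the path: the blind forecast that the transition state would be central holds: this is a central transition state. On the height of the climb: the blind forecast of 28.0 kcal/mol for the barrier in electronic energy above the complex of the two partners at ωB97M-V/def2-TZVP//B3LYP-D3(BJ)/def2-SVP in the gas phase came out 12.4 kcal/mol too low.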